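Bonds to track in `C/C(C1CCC1)=[C:9]1/[CH2:4][C:6](=O)[O:3]1>>CC(C1CCC1)=[C:9]=[O:3].O=[C:6]=[CH2:4]`: C4-C9 breaks, C6-O3 breaks, C4-C6 rises to a double bond, and O3-C9 rises to a double bond. No new connection appears between atoms that were apart.

The step drawn here, read from left to right, is a [2+2] cycloreversion of a 4-alkylidene beta-lactone to two ketenes.

Now the reactant, `C/C(=[C:9]1/[CH2:4][C:6](=O)[O:3]1)C1CCC1`, piece by piece. The lactone ring has four atoms. Going round it: C9, C4, C6, O3, and back to C9. C4 is a methylene carbon with two hydrogens, and its two ring neighbours are C9 and C6. C6 is the carbonyl carbon of the lactone: it bears a carbonyl oxygen, which has no label, and a single bond to the ring oxygen O3. O3 is joined to C6 and C9, both by single bonds. C9 is the ring carbon that carries the alkylidene group: single bonds to O3 and C4, and a double bond out of the ring to an unlabelled carbon. That unlabelled carbon bears a methyl group and a cyclobutyl group. The cyclobutyl group is a second four-membered ring, and none of its bonds is on the list of changes. The methyl group has none there either.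

C4-C9 and C6-O3 are opposite edges of the lactone ring. Cutting both leaves two molecules, one holding C9 and O3, the other holding C4 and C6. No hydrogen changes its atom.

On the product side, `CC(=[C:9]=[O:3])C1CCC1` is the substituted ketene: C9 now bears two double bonds, one to O3 and one to the carbon with the methyl and cyclobutyl groups. The other product, `[CH2:4]=[C:6]=O`, is the parent ketene: C6 bears two double bonds, one to C4 and one to its carbonyl oxygen, and C4 bears its two hydrogens.

B3LYP-D3(BJ)/def2-SVP, gas phase, for energies, geometries and harmonic frequencies alike; in this class one molecule passes through the saddle point, and both barriers count from the reactant at its lowest located minimum. The energy that vibrations keep at absolute zero, the zero-point energy, differs between starting point and saddle point: that difference is added. A correction of -3.0 kcal/mol leads from 51.5 kcal/mol in electronic energy to 48.5 kcal/mol with zero-point energy. Over 55 counted reactions of the class: a median of -2.8 kcal/mol, -3.1 kcal/mol to -2.6 kcal/mol for four in five. Among these reactions a correction of -2.8 kcal/mol brought the electronic barrier to the one with zero-point energy, within a margin of 0.3 kcal/mol, in at least four cases in five. Here: 48.7 kcal/mol with the median correction, 48.5 kcal/mol by the calculation: 0.2 kcal/mol apart, inside the margin.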